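The bonds at stake in `C/[N+:1]([CH2-:9])=[CH:3]/c1ccccc1.CC(=O)[C:4]#[CH:5]>>CC(=O)[C:4]1=[CH:5][C@@H:3](c2ccccc2)[N:1](C)[CH2:9]1` are these: C3-C5 and C9-C4 form, C3-N1 drops to a single bond, and C5-C4 drops to a double bond. Nothing is broken outright, and no atom leaves either molecule.

What does each molecule bring to these bonds? One of them holds a chain of three atoms, C9, N1 and C3. N1 stands in the middle of that chain and carries a methyl group and a formal positive charge. It is joined to the methylene carbon C9, which carries the formal negative charge, and by a double bond to C3, which bears a phenyl group and one hydrogen. The other molecule is a terminal alkyne: C5 carries a hydrogen, and C4 carries the acetyl group.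

Which end meets which? The product as drawn settles that. C3, the carbon with the phenyl group, is joined to C5, the carbon with the hydrogen. The methylene carbon C9 is joined to C4, the carbon with the acetyl group.

What does the product look like? Five atoms close a ring: N1, C3, C5, C4 and C9. N1 is a neutral ring nitrogen with three single bonds, one of them to its methyl group. C3 has four single bonds, to N1, C5, its phenyl group and its hydrogen, and it is a stereocentre as drawn. The one double bond in the ring is C5-C4, with the acetyl group on C4. No formal charge is left in the product.

How does the path get there? Both new bonds belong to the same step, and at the saddle point the reacting atoms form a ring of five atoms.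

How high is that saddle point? Energies are electronic, at B3LYP-D3(BJ)/def2-SVP; the barrier is counted from the complex of the two partners; each number in a solvent rests on single points at the gas-phase geometries and is set against the gas phase; 0.5 kcal/mol or less counts as about the same. For this step the calculation finds a barrier of 2.9 kcal/mol in the gas phase.

With the conductor-like model, acetonitrile lowers the barrier by 2.3 kcal/mol; toluene lowers it by 1.2 kcal/mol. With SMD, acetonitrile lowers the barrier by 2.0 kcal/mol; toluene lowers it by 1.0 kcal/mol. The conductor-like model and SMD lie within 0.5 kcal/mol of each other in the barrier, for each solvent.

The charges are IAO charges. The labelled atoms are, as drawn, the nitrogen N1, the methylene carbon C9, the phenyl-bearing carbon C3 and the alkyne carbons C4 and C5; at them C3-C5 and C9-C4 form, C3-N1 drops to a single bond and C5-C4 drops to a double bond. At the transition state the labelled atoms bear about as much charge, signs aside, as at the reactant end of the path. Take 100 steps computed alike whose labelled atoms bear about as much charge, signs aside, at the transition state: acetonitrile in the conductor-like model lowers the barrier in 51 of them, leaves it about the same in 33 and raises it in 16; this step is among the 51 with the lower barrier; in SMD acetonitrile lowers this step's barrier.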